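Consider the reactant end of the path, before any bond has started to change. The step as drawn is `COC(=O)c1cc[c:8]([N+:2]#[C-:3])cc1>>COC(=O)c1cc[c:8]([C:3]#[N:2])cc1`. The step drawn here, read from left to right, is a rearrangement of an isocyanide to a nitrile.

The reactant, `[C-:3]#[N+:2][c:8]1ccc(C(=O)OC)cc1`, is a methyl benzoate with an isocyano group on its benzene ring. The ring has six carbon atoms, and C8 is the ring carbon that carries the isocyano group. The nitrogen of that group, N2, is bonded to C8 and bears a formal positive charge. The terminal carbon, C3, is joined to N2 by a triple bond, bears a formal negative charge and holds no other substituent. The two formal charges stand on neighbouring atoms and cancel, leaving the molecule neutral as drawn.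

The product, `COC(=O)c1cc[c:8]([C:3]#[N:2])cc1`, is an isomer of the reactant, a methyl benzoate with a cyano group at the same ring position. Here C8 carries C3, and C3 is joined to N2 by a triple bond, with N2 as the terminal atom. Neither of these two atoms bears a formal charge in this drawing.

One bond forms and one breaks: C8-C3 forms, and C8-N2 breaks. The triple bond between N2 and C3 is drawn on both sides, and the two atoms stay connected throughout the drawn change. C8 keeps its two ring neighbours and exchanges one partner for the other, N2 for C3. C3 goes from one bonded neighbour to two, and N2 from two to one.

The two ring carbons next to C8 each bear a hydrogen, and no group stands ortho to it. The one substituent on the ring besides the reacting unit is the methyl ester group, para to C8. Its carbonyl carbon is bonded to the ring carbon opposite C8, and three ring bonds separate those two ring carbons along either side of the ring. The single-bonded oxygen of the ester carries the methyl group. The ester group and the ring are drawn identically on both sides of the reaction, and the bonds that change involve none of the ester's atoms. The drawings fix the two ends of the path; everything between those ends belongs to the calculation.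

Energies are electronic, at B3LYP-D3(BJ)/def2-SVP in the gas phase, counted from the minimum at the reactant end of the path; how far a bond has come means the share made of its change in Wiberg bond order between the path's two ends. 42.4 kcal/mol up to the saddle point, -18.9 kcal/mol from end to end of the path. At the saddle point C8-C3 measures 1.64 Å (bond order 0.68) and C8-N2 measures 1.77 Å (bond order 0.46). There the two forming and breaking bonds have come 60% of their way on the mean; in its class, 195 steps computed alike, the median is 61% and eight of ten lie between 53% and 62%: this step lies inside that span. Three classes computed alike, in the order of their median reaction energies, each with that median and with the median of how far the bonds have come at its saddle points: 145 steps of the kind a 1,3-dipolar cycloaddition of an azide to an alkyne: -66.6 kcal/mol, 22%; this step's own class, 195 steps: -19.3 kcal/mol, 61%; 46 steps of the kind a 1,3-shift of a silyl group from nitrogen to oxygen: +9.2 kcal/mol, 51%. Within 8 points of the median of this step's class: there lie eight of ten or more of its steps, and so much a next step of the class has to allow for.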